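`CC(=O)[C:2]#[N+:7][O-:6].CCOC(=O)[C:4]#[CH:9]`

The bonds that change here lie in a ring of five atoms: C2, N7 and O6 of the nitrile oxide, C4 and C9 of the alkyne. The first partner, `CC(=O)[C:2]#[N+:7][O-:6]`, carries an acetyl group on C2, which is drawn with a triple bond to the positively charged N7; N7 in turn is bonded to the negatively charged O6. The second partner, `CCOC(=O)[C:4]#[CH:9]`, is an alkyne whose inner carbon C4 bears the ethyl ester group and whose terminal carbon C9 bears a hydrogen. The product, `CCOC(=O)[c:4]1[o:6][n:7][c:2](C(C)=O)[cH:9]1`, is a five-membered heterocycle with the ester on the carbon next to oxygen and the acetyl group on the carbon next to nitrogen.

Comparison of the drawn structures fixes the bookkeeping. C2-C9 forms and O6-C4 forms, and these two new bonds close the ring. The three bonds already present inside the ring, C2-N7, N7-O6 and C9-C4, remain in place while their orders change.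

What the drawings leave open can be put as three questions. Where on the path does the transition state lie? How high is it? And do the carbon-carbon bond and the carbon-oxygen bond of the new ring come into being at one pace or one after the other?

Two conventions are needed for the discussion: by bond order is meant the Wiberg bond order in the IAO basis, and what follows is electronic energy at B3LYP-D3(BJ)/def2-SVP in the gas phase wherever nothing else is named, with each barrier counted from the complex of the two partners.

The path is followed from the reactant end, and the quantities to watch are the two distances across the gap between the partners, from C2 to C9 and from O6 to C4. In the calculation, at 2% of the stretch of the path in which the bonds change the electronic energy at B3LYP-D3(BJ)/def2-SVP in the gas phase is 7.9 kcal/mol above the complex of the two partners, with C2-C9 at 2.38 Å (bond order 0.10), O6-C4 at 2.79 Å (0.05).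

The next matter is the position of the saddle point within this stretch. Here the transition state lies at 18% of the stretch of the path in which the bonds change, and judged by how far the bond changes have come, the transition state is early. Its height is computed as a 10.6 kcal/mol barrier in electronic energy above the complex of the two partners at B3LYP-D3(BJ)/def2-SVP in the gas phase. A single-point energy on the same geometry yields a 13.4 kcal/mol barrier in electronic energy above the complex of the two partners at ωB97M-V/def2-TZVP//B3LYP-D3(BJ)/def2-SVP in the gas phase.

Beyond the saddle point the question of sequence can be taken up, with each new bond followed separately. For the carbon-carbon bond, C2-C9 reaches half of its change at 34% of the stretch of the path in which the bonds change. For the carbon-oxygen bond, O6-C4 reaches half of its change at 64% of that stretch. On the sequence as such, along the path O6-C4 lags behind C2-C9, while along the path the bonds change in one stage.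

It remains to look at the product end of the stretch, where the same two distances and their bond orders can be set against a closed ring: at 96% of the stretch of the path in which the bonds change the electronic energy at B3LYP-D3(BJ)/def2-SVP in the gas phase is 63.7 kcal/mol below the complex of the two partners, with C2-C9 at 1.45 Å (bond order 1.17), O6-C4 at 1.50 Å (1.00).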